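`[CH2:4]=[N+:8]=[N-:1].N#CC[N:3]=[CH2:2]`

Five atoms make up the ring in which the bonds change: C4, N8 and N1 from the diazo compound, N3 and C2 from the imine. Let us write the step on the board before we say anything about it: `[CH2:4]=[N+:8]=[N-:1].N#CC[N:3]=[CH2:2]>>N#CC[N:3]1[N:1]=[N:8][CH2:4][CH2:2]1`. As drawn, from left to right, this step is a 1,3-dipolar cycloaddition of a diazo compound to an imine. Now we read across the arrow. In the product C4 is bonded to C2 and N1 is bonded to N3. C4-C2 and N1-N3 are the new bonds, and they close the ring. C4-N8 drops to a single bond, and C2-N3 drops to a single bond. The cyano group stays outside the ring, on the methylene attached to N3.

How high is the saddle point between these two ends? When somebody quotes the barrier for this step, which number are they quoting? How far does that number move when we change the way the energy is evaluated, and how far when a continuum surrounds the molecules?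

We need a convention before we write an energy on the board: here the level is ωB97M-V/def2-TZVP//B3LYP-D3(BJ)/def2-SVP in the gas phase, energies are told in electronic energy and a barrier is measured from the separated molecules, save where something else is named. For this saddle point the calculation finds a barrier that comes to 13.1 kcal/mol above the separated molecules, in electronic energy at ωB97M-V/def2-TZVP//B3LYP-D3(BJ)/def2-SVP in the gas phase. Let us hold the structures still and ask the question again with other methods. With the saddle point and the minima on both sides kept as optimised at B3LYP-D3(BJ)/def2-SVP, the barrier in electronic energy above the separated molecules in the gas phase comes to 9.9 kcal/mol at B3LYP-D3(BJ)/def2-SVP, 12.0 kcal/mol at M06-2X/6-311+G(d,p), 10.1 kcal/mol at PBE0-D3(BJ)/def2-TZVP, 14.6 kcal/mol at ωB97X-D/def2-TZVP and 13.1 kcal/mol at ωB97M-V/def2-TZVP. Each entry can now be set against the one from the method that produced the geometry. For the first comparison, from B3LYP-D3(BJ)/def2-SVP to M06-2X/6-311+G(d,p)//B3LYP-D3(BJ)/def2-SVP the barrier, counted from the separated molecules, rises by 2.1 kcal/mol; both barriers are in electronic energy in the gas phase. Next on the board, from B3LYP-D3(BJ)/def2-SVP to PBE0-D3(BJ)/def2-TZVP//B3LYP-D3(BJ)/def2-SVP the barrier, counted from the separated molecules, moves by 0.2 kcal/mol: the two values count as about the same; both barriers are in electronic energy in the gas phase. For the third comparison, from B3LYP-D3(BJ)/def2-SVP to ωB97X-D/def2-TZVP//B3LYP-D3(BJ)/def2-SVP the barrier, counted from the separated molecules, rises by 4.7 kcal/mol; both barriers are in electronic energy in the gas phase.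

What happens to the barrier once a continuum surrounds the molecules? We have three entries to write down. In the first case, going from the gas phase to a conductor-like polarizable continuum model of acetonitrile at B3LYP-D3(BJ)/def2-SVP, in electronic energy, moves the barrier, counted from the separated molecules, by 0.4 kcal/mol: the two values count as about the same. In the second case, going from the gas phase to a conductor-like polarizable continuum model of toluene at B3LYP-D3(BJ)/def2-SVP, in electronic energy, moves the barrier, counted from the separated molecules, by 0.3 kcal/mol: the two values count as about the same. In the third case, going from the gas phase to the SMD (solvation model based on density) continuum model of toluene at B3LYP-D3(BJ)/def2-SVP, in electronic energy, moves the barrier, counted from the separated molecules, by 1.0 kcal/mol: the two values count as about the same.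

That leaves the other end of the path, the closed ring itself. The step has a reaction energy of -22.6 kcal/mol between the minima at the two ends of the path, in electronic energy at B3LYP-D3(BJ)/def2-SVP in the gas phase. The step also has a reaction energy of -25.9 kcal/mol between the minima at the two ends of the path, in electronic energy at ωB97M-V/def2-TZVP//B3LYP-D3(BJ)/def2-SVP in the gas phase.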